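`CC(C)Oc1ccc([CH2:2][c:7]2[n:3][o:9][c:4](=O)[o:5]2)cc1`

Take nothing on trust, and begin with what is drawn. The five-membered ring holds C7, N3, O9, C4 and O5. N3 sits on C7 and is tied to O9, while O5 joins C7 to C4. C4 carries a carbonyl oxygen outside the ring. C7 carries the methylene carbon C2, which bears a benzene ring with an isopropoxy group in the para position.

The reaction as drawn is `CC(C)Oc1ccc([CH2:2][c:7]2[n:3][o:9][c:4](=O)[o:5]2)cc1>>CC(C)Oc1ccc([CH2:2][N:3]=[C:7]=[O:5])cc1.O=[C:4]=[O:9]`. The step drawn here, read from left to right, is a loss of carbon dioxide from a dioxazolone to an isocyanate (the Lossen type).

C2-N3 forms; C2-C7, N3-O9 and C4-O5 break. So C2 has to leave C7 for N3, and C4 departs with O9 as carbon dioxide.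

From these structures the forecaster reasoned that the weak N3-O9 link would lead the motion. The forecaster expected nitrogen to grow electron-poor as that link stretched, drawing the benzyl group across. The forecaster argued that the alkoxy-substituted aryl ring would help this migration, with C2-N3 changing before C2-C7. The forecaster pictured ring opening and benzyl shift as two stages around one transition state. That transition state should lie central, with the two ring bonds part broken and the migration only beginning. The forecaster judged that the aryl group would lower the barrier slightly.

Now to the calculation. Barriers are counted from the minimum at the reactant end of the path; unless something else is named they are given in electronic energy, in the gas phase, at B3LYP-D3(BJ)/def2-SVP. The bond orders are of Wiberg's kind, in the IAO basis.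

Where does the transition state stand? The transition state comes at 34% of the stretch of the path in which the bonds change.

How high is the climb? The calculation finds a barrier of 41.9 kcal/mol in electronic energy above the minimum at the reactant end of the path at ωB97M-V/def2-TZVP//B3LYP-D3(BJ)/def2-SVP in the gas phase. Beside it stands a barrier of 36.7 kcal/mol in electronic energy above the minimum at the reactant end of the path at B3LYP-D3(BJ)/def2-SVP in the gas phase. The blind forecast of 31.0 kcal/mol for the barrier in electronic energy above the minimum at the reactant end of the path at B3LYP-D3(BJ)/def2-SVP in the gas phase came out 5.7 kcal/mol too low.

How far have the bonds moved at that saddle point? The blind forecast that the transition state would be central holds: the four forming and breaking bonds have made 44% of their change in bond order at the transition state, on average: by that measure (under 40% early, over 60% late) it is central; where it lies on the way, in per cent of the stretch, is another measure.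

Does C2-C7 wait for C4-O5? Along the path C4-O5 changes before C2-C7.

And C2-N3, set beside N3-O9? Along the path C2-N3 lags behind N3-O9.

For the two bonds at C2, the blind forecast that C2-N3 would change before C2-C7 along the path has the numbers leaning against it: the bond orders below put C2-C7 ahead, though not by enough on every measure for a firm call. The forecast that the path would run in two stages does not hold: the path runs in one stage.

How does C2 stand between C7 and N3 beyond the saddle point? At 49% of the stretch of the path in which the bonds change the electronic energy at B3LYP-D3(BJ)/def2-SVP in the gas phase is 30.5 kcal/mol above the minimum at the reactant end of the path, with C2-N3 at 2.13 Å (bond order 0.28), C2-C7 at 1.69 Å (0.58), N3-O9 at 2.19 Å (0.09), C4-O5 at 2.30 Å (0.08).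

And does N3 hold C2 yet? At 97% of that stretch the energy is -16.2 kcal/mol, with C2-N3 at 1.55 Å (bond order 0.84), C2-C7 at 2.08 Å (0.08), N3-O9 at 2.91 Å (0.00), C4-O5 at 2.53 Å (0.01).

At 97% of that stretch the path is not yet at its end: the energy there lies 29.1 kcal/mol above the minimum at the product end of the path. The calculation gives a -45.3 kcal/mol reaction energy in electronic energy between the minima at the two ends of the path at B3LYP-D3(BJ)/def2-SVP in the gas phase.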